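Notes to self on what "the barrier" means for this cycloaddition, `[CH:9]#[N+:2][CH2-:1].C[C:5](C=O)=[CH2:7]>>C[C@@:5]1(C=O)[CH:9]=[N:2][CH2:1][CH2:7]1`.

Start from the drawing. The three-atom partner `[CH:9]#[N+:2][CH2-:1]` has C9 at one end, carrying one hydrogen, a positively charged N2 in the middle, and the methylene C1 with the formal negative charge at the other end. The alkene partner `[CH2:7]=[C:5](C)C=O` has C5 carrying a methyl group and an aldehyde group, while C7 is an unsubstituted methylene end. In the product `C[C@@:5]1(C=O)[CH:9]=[N:2][CH2:1][CH2:7]1` a five-membered ring is drawn. C9-C5 forms and C1-C7 forms, C9-N2 drops from a triple to a double bond, and C5-C7 drops to a single bond. C5 ends up with four carbon neighbours. The saddle point located has the aldehyde carbonyl group s-trans to the reacting C5-C7 double bond.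

Questions before any number. How high is the climb from the two separate molecules to that saddle point? How does the number move when the kind of energy is changed, and how does it move when the same geometries are re-evaluated at other levels?

Convention, stated once: the level is ωB97M-V/def2-TZVP//B3LYP-D3(BJ)/def2-SVP in the gas phase and the energies are given in electronic energy, unless something else is named; a barrier is counted from the separated molecules.

On that footing the saddle point stands for a 3.8 kcal/mol barrier in electronic energy above the separated molecules at ωB97M-V/def2-TZVP//B3LYP-D3(BJ)/def2-SVP in the gas phase.

Now walk through the kinds of energy. With vibrational ground-state energy included I get a 5.2 kcal/mol barrier in electronic energy with zero-point energy above the separated molecules at ωB97M-V/def2-TZVP//B3LYP-D3(BJ)/def2-SVP in the gas phase. The thermal step gives a 4.6 kcal/mol barrier in enthalpy above the separated molecules at ωB97M-V/def2-TZVP//B3LYP-D3(BJ)/def2-SVP in the gas phase. For the size of that correction, going from electronic energy to enthalpy at B3LYP-D3(BJ)/def2-SVP in the gas phase moves the barrier, counted from the separated molecules, by 0.8 kcal/mol, which counts as about the same.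

The free energy of activation is the free-energy difference between the saddle point and the chosen starting state, with thermal and entropic contributions of both included at a stated temperature and standard state.

The computed value is a 16.8 kcal/mol barrier in free energy (harmonic, 1 atm) above the separated molecules at ωB97M-V/def2-TZVP//B3LYP-D3(BJ)/def2-SVP in the gas phase. As a correction term, going from electronic energy to free energy (harmonic, 1 atm) at B3LYP-D3(BJ)/def2-SVP in the gas phase raises the barrier, counted from the separated molecules, by 13.0 kcal/mol. Treating the soft vibrations differently leads to a 17.1 kcal/mol barrier in free energy (low modes after Grimme, 1 atm) above the separated molecules at ωB97M-V/def2-TZVP//B3LYP-D3(BJ)/def2-SVP in the gas phase. Changing the standard state with the plain harmonic treatment leads to a 14.9 kcal/mol barrier in free energy (harmonic, 1 M) above the separated molecules at ωB97M-V/def2-TZVP//B3LYP-D3(BJ)/def2-SVP in the gas phase. Both changes applied at once produce a 15.2 kcal/mol barrier in free energy (low modes after Grimme, 1 M) above the separated molecules at ωB97M-V/def2-TZVP//B3LYP-D3(BJ)/def2-SVP in the gas phase.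

All of these belong to one saddle point, so whenever I quote a value I must write down which kind it is.

Next, the level of theory on frozen geometries: with the saddle point and the minima on both sides kept as optimised at B3LYP-D3(BJ)/def2-SVP, the barrier in electronic energy above the separated molecules in the gas phase comes to 0.9 kcal/mol at B3LYP-D3(BJ)/def2-SVP, 2.3 kcal/mol at B3LYP-D3(BJ)/def2-TZVP, 3.5 kcal/mol at ωB97X-D/6-311+G(d,p) and 3.8 kcal/mol at ωB97M-V/def2-TZVP. Measured against the geometry's own level, going from B3LYP-D3(BJ)/def2-SVP to B3LYP-D3(BJ)/def2-TZVP//B3LYP-D3(BJ)/def2-SVP, in electronic energy in the gas phase, raises the barrier, counted from the separated molecules, by 1.5 kcal/mol. For the other functional with a shift on record, going from B3LYP-D3(BJ)/def2-SVP to ωB97X-D/6-311+G(d,p)//B3LYP-D3(BJ)/def2-SVP, in electronic energy in the gas phase, raises the barrier, counted from the separated molecules, by 2.6 kcal/mol.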